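In `C[C:9](Cl)=[CH2:10].O=[N+]([O-])c1cccc([C:6](=[O:4])[O:7][OH:2])c1>>C[C@:9]1(Cl)[CH2:10][O:2]1.O=[N+]([O-])c1cccc([C:6]([OH:4])=[O:7])c1` I have to make three bonds, C10-O2, C9-O2 and H2-O4, and break two, O2-H2 and O2-O7. O2 goes over to C9 and C10 of `C=C(C)Cl`. H2 moves from O2 to O4. That is the 3-nitrophenyl member. The other reaction swaps `[O:4]=[C:6]([O:7][OH:2])c1cccc([N+](=O)[O-])c1` for `[O:4]=[C:6]([O:7][OH:2])c1ccc(Cl)cc1`. The group on C6 is now 4-chlorophenyl, and everything else stays as drawn.

Where does that group sit? On C6. C6 gains no neighbour and loses none. C6 is bonded to O4, which takes up H2, and to O7, which parts from O2. The change therefore sits next to reacting atoms, on the carbon between them.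

I have three questions. What does the swap do to the barrier? How does each member's O2-O7 stand at its transition state? And what happens at C9 and C10?

I fix my terms for the energies: energies are given in electronic energy at ωB97M-V/def2-TZVP//B3LYP-D3(BJ)/def2-SVP in the gas phase and a barrier is counted from the separated molecules, unless something else is named. In the calculation, going from the 4-chlorophenyl member to the 3-nitrophenyl member lowers the barrier in electronic energy above the separated molecules at ωB97M-V/def2-TZVP//B3LYP-D3(BJ)/def2-SVP in the gas phase by 1.7 kcal/mol, from 24.9 kcal/mol to 23.2 kcal/mol.

Now the transition states, one member at a time. I need a measure for each bond: bond orders are Wiberg bond orders in the IAO basis and charges are IAO charges, at B3LYP-D3(BJ)/def2-SVP.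

O7 stands next to C6, so I take O2-O7 now. How does it compare with the two bonds to H2? O2-O7 is further along than H2-O4 at the transition state of the 3-nitrophenyl member, and at the transition state of the 3-nitrophenyl member, O2-O7 is further along than O2-H2. At the transition state of the 4-chlorophenyl member, H2-O4 is less advanced than O2-O7, and O2-O7 is further along than O2-H2 at the transition state of the 4-chlorophenyl member.

Next, H2 itself. Where does it stand between O2 and O4? At the transition state of the 3-nitrophenyl member, H2-O4 and O2-H2 are about equally far along. At the transition state of the 4-chlorophenyl member, H2-O4 and O2-H2 are about equally far along.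

I move to the far end, where O2 meets C9 and C10. Which new bond has come further? C10-O2 is further along than C9-O2 at the transition state of the 3-nitrophenyl member. At the transition state of the 4-chlorophenyl member, C9-O2 is less advanced than C10-O2.

I set C10-O2 beside H2-O4. C10-O2 is further along than H2-O4 at the transition state of the 3-nitrophenyl member. At the transition state of the 4-chlorophenyl member, C10-O2 is further along than H2-O4.

How far along the path does the saddle point stand? In the calculation, the transition state is early in both members.

Now I put the members side by side, atom by atom. The two members are about the same in the mean share of their change in bond order that the several forming and breaking bonds have made, the charge on C10, the charge on C9, the charge on O2, the charge on H2, the charge on O7, the charge on O4 and the synchronicity, all at the transition state.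

Where does the step end? The reaction energy in electronic energy between the separate, relaxed molecules of the two sides at ωB97M-V/def2-TZVP//B3LYP-D3(BJ)/def2-SVP in the gas phase for the 4-chlorophenyl member, -51.0 kcal/mol, and that for the 3-nitrophenyl member, -51.8 kcal/mol, are about the same.

I look once more at the barrier: the barrier in electronic energy above the separated molecules at B3LYP-D3(BJ)/def2-SVP in the gas phase for the 4-chlorophenyl member, 13.0 kcal/mol, is higher than that for the 3-nitrophenyl member, 11.4 kcal/mol.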